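What does the step `C[NH:6][C:9](=[O:8])[CH:7](N)[C:2]#N>>N[CH:7]=[C:9]=[O:8].C[NH:6][C:2]#N` do to its bonds, and what barrier does it carry? In the reactant `C[NH:6][C:9](=[O:8])[CH:7](N)[C:2]#N`, C7 carries one hydrogen, an amino group and the cyano group, whose carbon is C2, and it is bonded to the amide carbon C9. C9 bears the carbonyl oxygen O8 and the nitrogen N6, and N6 bears a methyl group and one hydrogen. In this step a carbon-nitrogen bond forms, a carbon-carbon bond breaks, a carbon-nitrogen bond breaks and a carbon-carbon single bond becomes a double bond; the steps of its class, steps that start from one molecule, taken from two public data sets and computed anew, all share this pattern of bonds between the same elements. For the class it counts which bonds change and which of them share an atom, nothing else in the molecule; no member has more than 10 non-hydrogen atoms. The step starts from one molecule and ends in two. The amide bond N6-C9 breaks, and the new bond N6-C2 forms. The C7-C2 bond breaks, and the C7-C9 bond rises to a double bond. At the saddle point the four atoms N6, C2, C7 and C9 form a ring, and O8 lies outside it. In the product `N[CH:7]=[C:9]=[O:8]`, C7 bears the amino group, one hydrogen and a double bond to C9, and C9 stands between two double bonds, to C7 and to O8. In the product `C[NH:6][C:2]#N`, the cyano carbon C2 is bonded to N6, which also bears the methyl group and one hydrogen. Barriers from the minimum at the reactant end of the path, in electronic energy, in the gas phase, on geometries optimised at B3LYP-D3(BJ)/def2-SVP. The barrier of this step: 85.8 kcal/mol at M06-2X/def2-TZVP; 86.3 kcal/mol at ωB97M-V/def2-TZVP; the move, +0.5 kcal/mol. Eight of ten of the 419 steps of its class computed alike show a move between -1.2 kcal/mol and +1.2 kcal/mol, with a median of +0.1 kcal/mol: this step lies inside that span. A small median move, +0.1 kcal/mol: the allowance is what to mind; take the barrier at M06-2X/def2-TZVP of a next step computed alike and add the median of its class; the barrier at ωB97M-V/def2-TZVP should lie within 1.3 kcal/mol of that: the sum lay that near in eight of ten or more of the steps counted. Taken as it is, this step's barrier at M06-2X/def2-TZVP misses the one at ωB97M-V/def2-TZVP by 0.5 kcal/mol; the sum with the median, 85.9 kcal/mol, is 0.4 kcal/mol off, within the allowance. This step is one of the 419 steps counted.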